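A single group separates the two reactions discussed here. In `[CH2:5]=[CH2:2].C1CCC([C:6](=[O:3])[O:9][OH:4])C1>>[CH2:5]1[CH2:2][O:4]1.C1CCC([C:6]([OH:3])=[O:9])C1` C2 carries a hydrogen, and in `FC(F)(F)[CH:2]=[CH2:5].C1CCC([C:6](=[O:3])[O:9][OH:4])C1>>FC(F)(F)[C@H:2]1[CH2:5][O:4]1.C1CCC([C:6]([OH:3])=[O:9])C1` that carbon carries a trifluoromethyl group; the peroxy acid `[O:3]=[C:6]([O:9][OH:4])C1CCCC1` is common to both. These are the hydrogen member and the trifluoromethyl member, and what follows concerns this pair alone. C2 is itself a reacting atom: it gains a bond to O4. The varied group therefore stands directly on an atom that gains a bond, and C5 is its immediate neighbour. In both members C2-O4 and C5-O4 form, O4-O9 and O4-H4 break, and H4-O3 forms.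

Several matters are open. How high is the barrier in each member? Does the carbon that carries the group respond at its own new bond, or does a response appear at the neighbouring carbon? What charge do the two carbons carry at the transition state?

What follows is electronic energy at ωB97M-V/def2-TZVP on geometries from B3LYP-D3(BJ)/def2-SVP in the gas phase, with each barrier counted from the separated molecules, wherever nothing else is named. Across this one substitution, going from the hydrogen member to the trifluoromethyl member raises the barrier in electronic energy above the separated molecules at ωB97M-V/def2-TZVP//B3LYP-D3(BJ)/def2-SVP in the gas phase by 4.4 kcal/mol, from 26.8 kcal/mol to 31.2 kcal/mol.

The two transition states come next, bond by bond. Charges are IAO charges and bond orders are Wiberg bond orders in the IAO basis, at B3LYP-D3(BJ)/def2-SVP. In the calculation, the transition state is early in both members. The group stands on C2. The bond to ask about now is C2-O4, and then the bonds around O4 and H4. The two members are about the same in the share of its change in bond order that C2-O4 has made, the share of its change in bond order that H4-O3 has made, the share of its change in bond order that O4-H4 has made, the share of its change in bond order that O4-O9 has made, the charge on O4, the charge on H4, the charge on O9 and the charge on O3, all at the transition state.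

How far has C5-O4 come at the neighbouring carbon? The share of its change in bond order that C5-O4 has made at the transition state of the trifluoromethyl member, 47%, is larger than that at the transition state of the hydrogen member, 38%. How do the bonds stand against one another within each member? At the transition state of the hydrogen member, C5-O4 and C2-O4 are about equally far along, and at the transition state of the hydrogen member, O4-H4 is less advanced than O4-O9. O4-O9 and C5-O4 are about equally far along at the transition state of the trifluoromethyl member, and H4-O3 and O4-H4 are about equally far along at the transition state of the trifluoromethyl member. H4 passes from O4 to O3 in the same step. At the transition state of the hydrogen member, H4-O3 is less advanced than C5-O4, and at the transition state of the trifluoromethyl member, C5-O4 is further along than H4-O3.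

What charge sits on the two carbons? On C2, the charge on C2 at the transition state of the trifluoromethyl member, -0.12 e, is more positive than that at the transition state of the hydrogen member, -0.17 e. On C5, the charge on C5 at the transition state of the trifluoromethyl member, -0.14 e, is more positive than that at the transition state of the hydrogen member, -0.17 e.

Where does the step end? The reaction energy in electronic energy between the separate, relaxed molecules of the two sides at ωB97M-V/def2-TZVP//B3LYP-D3(BJ)/def2-SVP in the gas phase for the hydrogen member, -47.4 kcal/mol, and that for the trifluoromethyl member, -47.5 kcal/mol, are about the same. On the barriers once more, the barrier in electronic energy above the separated molecules at B3LYP-D3(BJ)/def2-SVP in the gas phase for the hydrogen member, 16.0 kcal/mol, is lower than that for the trifluoromethyl member, 18.6 kcal/mol.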